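`C[N-:5][N+:7]#[C:6]C(F)(F)F.CC[C:9]#[C:1]C`

Two bonds have to be made here: C6-C9 forms and N5-C1 forms. Nothing is broken outright. The partners are `C[N-:5][N+:7]#[C:6]C(F)(F)F` and `CC[C:9]#[C:1]C`, and the product is `CC[c:9]1[c:6](C(F)(F)F)[n:7][n:5](C)[c:1]1C`.

Start with what the drawings show. In the three-atom partner, N5 carries a methyl group and the formal negative charge, N7 in the middle carries the formal positive charge, and C6 at the other end bears the trifluoromethyl group. In the alkyne, C9 carries the ethyl group and C1 the methyl group. The carbon end of the one partner meets the ethyl-bearing carbon of the other, and the nitrogen end meets the methyl-bearing carbon. The product ring has five members, with the trifluoromethyl and ethyl groups on neighbouring ring carbons and the two methyl groups on the neighbouring pair N5 and C1. The triple bonds C6-N7 and C9-C1 of the starting materials appear in the product as ring bonds.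

That leaves the things a drawing cannot tell. How high is the climb? Where along the path does the transition state lie? How far have the two new bonds come there? Is there any stop on the way to the ring?

Two conventions are needed for what comes next. For the energies: unless something else is named, an energy here is an electronic energy at B3LYP-D3(BJ)/def2-SVP in the gas phase, and a barrier is counted from the complex of the two partners. For the bonds: by bond order is meant the Wiberg bond order in the IAO basis.

Look now at the two gaps that have to close, at the reactant end of the path. 2% into the stretch of the path in which the bonds change, the electronic energy at B3LYP-D3(BJ)/def2-SVP in the gas phase stands at 9.2 kcal/mol above the complex of the two partners; C6-C9 is 2.56 Å long (bond order 0.08), N5-C1 is 2.69 Å long (0.06).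

Next comes the top of the hill. At that geometry the reacting atoms form a ring of five atoms, and the transition state comes at 20% of the stretch of the path in which the bonds change. On its character, judged by how far the bond changes have come, the transition state is early. The climb itself comes out as a barrier in electronic energy above the complex of the two partners at B3LYP-D3(BJ)/def2-SVP in the gas phase that comes to 11.4 kcal/mol. Taking the same geometries to the second method yields a barrier in electronic energy above the complex of the two partners at ωB97M-V/def2-TZVP//B3LYP-D3(BJ)/def2-SVP in the gas phase that comes to 14.1 kcal/mol.

What about the two new bonds at that saddle point? In the calculation, C6-C9 and N5-C1 are about equally far along at the transition state. Their own midpoints can be read further along: C6-C9 reaches half of its change at 46% of the stretch of the path in which the bonds change, and N5-C1 reaches half of its change at 57% of that stretch.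

Does the system rest anywhere between the saddle point and the ring? According to the computed profile, the path has a single stage.

The last thing to look at is the product side, where the same two contacts are worth checking once again, along with the energy. 74% into the stretch of the path in which the bonds change, the electronic energy at B3LYP-D3(BJ)/def2-SVP in the gas phase stands at 40.8 kcal/mol below the complex of the two partners; C6-C9 is 1.60 Å long (bond order 1.03), N5-C1 is 1.85 Å long (0.83).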